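In `c1ccc([C:2]#[N+:8][CH2-:9])cc1.C[C@@H](F)[CH:4]=[O:1]>>C[C@@H](F)[C@@H:4]1[C:2](c2ccccc2)=[N:8][CH2:9][O:1]1`, two bonds have to be made, C2-C4 and C9-O1, and no bond is drawn as breaking. C4-O1 drops to a single bond, and C2-N8 drops to a double bond. The step drawn here, read from left to right, is a 1,3-dipolar cycloaddition of a nitrile ylide to a carbonyl group. Partner A is `[CH2-:9][N+:8]#[C:2]c1ccccc1`, which bears C2, N8 and C9, and partner B is `C[C@@H](F)[CH:4]=[O:1]`, which bears O1 and C4.

Now look at what sits on the reacting atoms. C2 carries the phenyl ring. C9 is a methylene end with two hydrogens. C4 is the aldehyde carbon, with one hydrogen and a neighbouring carbon that holds the fluorine and a methyl group. O1 carries nothing else. The product is a five-membered ring with one oxygen and one nitrogen in it, and the phenyl ring stays on the carbon of its carbon-nitrogen double bond. That leaves some open questions. What does the structure look like at the saddle point? Which partner hands electrons to which? How high is the climb, and where does the step end?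

The saddle point, with a single imaginary frequency of 192i cm-1, has lengths of 2.11 Å for C2-C4 and 2.46 Å for C9-O1 at the transition state. For comparison, the new ring has C2-C4 at 1.53 Å at the product end of the path and C9-O1 at 1.43 Å. The bond orders are of Wiberg's kind, in the IAO basis and the charges are IAO charges.

How far has each new bond come? C2-C4 stands at 33% of its change in bond order at the transition state, and C9-O1 stands at 14% of its change in bond order. Which of the two is in front? C2-C4 is further along than C9-O1 at the transition state, and the bond order of C9-O1 at the transition state, 0.16, is smaller than that of C2-C4, 0.38. On the old bonds, the structure has a C4-O1 bond order of 1.60 at the transition state and a C9-N8 bond order of 1.61. Where does this point lie between the two ends of the path? The saddle point is early, and on average the two forming bonds stand at 23% of their change in bond order at the transition state.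

Which way do the electrons go? Partner A has given up 0.29 e of charge at the transition state, and partner B has taken up 0.29 e of charge at the transition state. On the orbital side, the gap from the HOMO of partner B to the LUMO of partner A at B3LYP-D3(BJ)/def2-SVP, 5.8 eV, is larger than the gap from the HOMO of partner A to the LUMO of partner B at B3LYP-D3(BJ)/def2-SVP, 4.1 eV.

Now the energies. For these, the level is B3LYP-D3(BJ)/def2-SVP in the gas phase, the energies are given in electronic energy and a barrier is counted from the complex of the two partners, unless something else is named. How high is the climb? In the calculation, keeping the structures of the saddle point and of the minima on both sides as B3LYP-D3(BJ)/def2-SVP gave them, the barrier in electronic energy above the complex of the two partners in the gas phase is 2.0 kcal/mol at B3LYP-D3(BJ)/def2-SVP, 2.5 kcal/mol at B3LYP-D3(BJ)/def2-TZVP, 1.6 kcal/mol at M06-2X/6-31G(d) and 2.3 kcal/mol at ωB97M-V/def2-TZVP. Where does the step end? The calculation closes the path with a reaction energy of -50.4 kcal/mol in electronic energy between the minima at the two ends of the path at B3LYP-D3(BJ)/def2-SVP in the gas phase. For steps of this kind the more reliable ωB97M-V/def2-TZVP puts the reaction energy about 7 kcal/mol lower than B3LYP-D3(BJ)/def2-SVP does, which would make it about -57 kcal/mol for this step.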